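Reading the drawing as a bench chemist, I start with what sits around the triple bond. In the alkyne `COC(C)(C)[C:7]#[CH:4]`, C4 is the terminal carbon and bears one hydrogen, while C7 bears a carbon that carries two methyl groups and a methoxy group. The sulfenic acid `C[S:2][OH:5]` has a methyl group on S2, and S2 is single-bonded to O5, which holds H5. The product is the vinyl sulfoxide `COC(C)(C)[C:7](=[CH2:4])[S@@:2](C)=[O:5]`.

The step drawn here, read from left to right, is a syn addition of a sulfenic acid to an alkyne over five centres, giving the vinyl sulfoxide.

H5 passes from O5 to C4: the C4-H5 bond forms and the O5-H5 bond breaks. C4 is now a terminal methylene carbon with two hydrogens, one of them the former H5. The second new bond is C7-S2, which puts sulfur on the alkyne carbon that bears the methoxy-carrying group. C7 therefore has three partners in the product: C4, S2 and the carbon with the two methyl groups. The C4-C7 link is drawn triple in the alkyne and double in the product. The sulfur-oxygen link is drawn single in the acid and double in the sulfoxide, where O5 has no hydrogen. S2 now bears its methyl group, O5 and C7, and the product drawing specifies its configuration.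

All energies are electronic energies in the gas phase; a reaction energy is the difference between the separate, relaxed molecules of the two sides; both levels are run on one set of geometries, from B3LYP-D3(BJ)/def2-SVP. At B3LYP/def2-SVP this step's reaction energy is -19.1 kcal/mol; at B3LYP-D3(BJ)/def2-SVP it is -28.5 kcal/mol: the reaction energy shifts by -9.4 kcal/mol. In this class, with 339 steps counted, the shift has its median at -6.9 kcal/mol; -9.5 kcal/mol to -5.3 kcal/mol holds eight of ten; this step is among those counted and lies inside that span. For a further step of this class, take 6.9 kcal/mol off the value at B3LYP/def2-SVP, and the result estimates that step's reaction energy at B3LYP-D3(BJ)/def2-SVP; 2.6 kcal/mol is the margin, as far as that span reaches from the median; it is the shift's spread that the margin measures: how near either level comes to the true value is another matter. On this step: -19.1 kcal/mol less 6.9 kcal/mol gives -26.0 kcal/mol, where B3LYP-D3(BJ)/def2-SVP gives -28.5 kcal/mol; the two values lie 2.5 kcal/mol apart, inside the margin; taken over unchanged, the value at B3LYP/def2-SVP would lie 9.4 kcal/mol from the one at B3LYP-D3(BJ)/def2-SVP.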